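As drawn, the reaction is `Clc1cc(Cl)c(c(c1)C(=O)N(c1[c:1]cc(Oc2ccc(Cl)cc2)cc1Br)C[CH:5]=[CH2:2])O>>[CH2:2]1[c:1]2c(c(Br)cc(c2)Oc2ccc(Cl)cc2)N(C[CH:5]1)C(c1c(O)c(cc(Cl)c1)Cl)=O`. Take C1. It is a ring carbon with the open valence and no substituent of its own. One of its neighbours is the ring carbon bonded to the amide nitrogen, and the next carbon round on that side carries the bromine. Its other neighbour bears a hydrogen, and one carbon further on stands the chlorophenoxy group. The nitrogen also carries a benzoyl group, with two chlorines and a hydroxyl on its ring, and the allyl group. In that allyl group, C5 is the inner alkene carbon, tied to the methylene on nitrogen, while C2 is the terminal methylene carbon.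

What happens here is an attack of an aryl radical on an allyl group that makes a six-membered ring.

The drawn changes are few. C2-C1 forms, and C2-C5 falls to a single bond. In the product the open valence stands on C5, and the new ring runs through C1, C2, C5, the methylene carbon, the nitrogen and the ring carbon bearing it. How close do C2 and C1 come at the saddle point, and how much has the double bond stretched there? The computed structure has C2-C1 at 2.35 Å in the transition state, alongside C2-C5 measuring 1.34 Å in the transition structure. For comparison, the drawn double bond has a C2-C5 distance of 1.32 Å at the reactant end of the path. The ring-closed molecule has C2-C1 measuring 1.51 Å at the product end and C2-C5 measuring 1.49 Å at the product end.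

That leaves the energy: how high is the climb, and where does the step land? Here gas-phase electronic energy is meant, measured from the minimum on the reactant side. A neural network potential named OrbMol v2 gave both energies and geometries. The computation returns a barrier of 3.7 kcal/mol. For the whole step it gives a reaction energy that comes to -39.8 kcal/mol between the two end minima. The path began from one starting conformer. The potential imitates ωB97M-V with def2-TZVPD.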